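A: Start from the drawn chains. The hydroxy member is `O/[CH:1]=[CH:9]/[N:2]=[O:4]`, the methyl member is `C/[CH:1]=[CH:9]/[N:2]=[O:4]`. Each has a nitroso group at one end and the varied group on C1 at the other end.

B: And C1 is a reacting atom?

A: Yes. C1-O4 forms, giving `OC1C=NO1` and `CC1C=NO1`. Each product is a ring of four atoms. The varied group stands on the very carbon that receives the new bond.

B: What would one expect from the structures alone?

A: The forecaster pictured the nitroso unit as an electron sink, with O4 expected to act as the nucleophilic end and C1 as the electrophilic end. It reasoned that a lone pair on the hydroxy oxygen would push electron density along the chain toward O4. It also thought that this lone pair could be shared with C1 during closure, while the methyl group was expected to offer only weak donation. The forecaster argued that the hydroxy group would also stabilise the open reactant, and that this would take back part of the advantage. The forecaster expected the hydroxy member to have the lower barrier.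

B: Name the convention before any energy.

A: For this pair, what follows is electronic energy at ωB97M-V/def2-TZVP on geometries from B3LYP-D3(BJ)/def2-SVP in the gas phase wherever nothing else is named, with each barrier counted from the minimum at the reactant end of the path. Which barrier lies where: the blind forecast that the hydroxy member would have the lower barrier holds: the barrier in electronic energy above the minimum at the reactant end of the path at ωB97M-V/def2-TZVP//B3LYP-D3(BJ)/def2-SVP in the gas phase for the hydroxy member, 22.5 kcal/mol, is lower than that for the methyl member, 32.1 kcal/mol.

B: And the size of the gap?

A: The blind forecast of 4.0 kcal/mol for the gap by which the hydroxy member would lie below the other, both barriers taken in electronic energy above the minimum at the reactant end of the path at ωB97M-V/def2-TZVP//B3LYP-D3(BJ)/def2-SVP in the gas phase, came out 5.6 kcal/mol too small. In the calculation, the barrier in electronic energy above the minimum at the reactant end of the path at ωB97M-V/def2-TZVP//B3LYP-D3(BJ)/def2-SVP in the gas phase of the hydroxy member lies 9.6 kcal/mol below that of the methyl member.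

B: Now the saddle points. How long is the new bond in each?

A: At the ring of four reacting atoms, C1-O4 at the transition state of the methyl member, 2.04 Å, and that bond at the transition state of the hydroxy member, 2.06 Å, are about the same.

B: Where along the path does each stand?

A: By position, the transition state is central in both members.

B: Where does each step end?

A: At the product minima, the reaction energy in electronic energy between the minima at the two ends of the path at ωB97M-V/def2-TZVP//B3LYP-D3(BJ)/def2-SVP in the gas phase for the hydroxy member, -3.6 kcal/mol, is higher than that for the methyl member, -4.9 kcal/mol.

B: What do the barriers look like at the level of the geometries themselves?

A: There the hydroxy member has a 23.0 kcal/mol barrier in electronic energy above the minimum at the reactant end of the path at B3LYP-D3(BJ)/def2-SVP in the gas phase for the hydroxy member. The methyl member has a 31.6 kcal/mol barrier in electronic energy above the minimum at the reactant end of the path at B3LYP-D3(BJ)/def2-SVP in the gas phase for the methyl member.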